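The forecaster thought first of the two ends of one open chain: a four-carbon diene at one end and a double bond carrying a methoxy group at the other. The step as drawn is `CO[C:1](COC/[CH:8]=[CH:3]/[CH:4]=[CH2:7])=[CH2:6]>>CO[C@@:1]12COC[C@H:8]1[CH:3]=[CH:4][CH2:7][CH2:6]2`. The step drawn here, read from left to right, is an intramolecular Diels-Alder reaction.

The labels can be read straight off the drawing. The diene runs through C8, C3, C4 and C7, with its double bonds at C3-C8 and C7-C4. The partner double bond is C6-C1, and C1 also bears the methoxy group. A tether of two methylene groups around an ether oxygen links C1 to C8. C7-C6 and C8-C1 are the two bonds that form. C4-C3 rises to a double bond. C7-C4, C3-C8 and C6-C1 each drop to a single bond. The product is a six-membered carbocycle fused to a five-membered cyclic ether. The path followed here has a trans ring fusion at the transition state.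

The forecaster reasoned that the methoxy group would make the partner double bond electron-rich and that the diene would carry no complementary activation. The forecaster expected that mismatch to keep the barrier high. It reasoned that a tether this short would pay an extra price in the trans arrangement, and that this cost should add to the barrier. Counting from the most extended form of the chain should add to it further.

The forecaster expected the two new bonds to form unevenly. It reasoned that C1 could carry positive character with help from the methoxy oxygen, and that C6 would be the nucleophilic end of its double bond. The tether was thought to force C8 and C1 into a tight contact. The forecaster concluded that C7-C6 would be the shorter bond at the saddle point and that C8-C1 would be the longer one. The forecaster concluded that the transition state would be neither very early nor very late but central.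

Now for the climb. The level is PBE0-D3(BJ)/def2-SVP//B3LYP-D3(BJ)/def2-SVP in the gas phase, the energies are given in electronic energy and a barrier is counted from the reactant at its lowest located minimum, unless something else is named. The calculation gives a barrier of 22.4 kcal/mol at PBE0-D3(BJ)/def2-SVP//B3LYP-D3(BJ)/def2-SVP in the gas phase, in electronic energy, above the reactant at its lowest located minimum. The blind forecast of 31.0 kcal/mol for the barrier in electronic energy above the reactant at its lowest located minimum at PBE0-D3(BJ)/def2-SVP//B3LYP-D3(BJ)/def2-SVP in the gas phase turned out 8.6 kcal/mol too high. Over the whole step there is a reaction energy of -37.2 kcal/mol at PBE0-D3(BJ)/def2-SVP//B3LYP-D3(BJ)/def2-SVP in the gas phase, in electronic energy, between the reactant and the product, each at its lowest located minimum.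

Along the way, along the path the bonds change in one stage. The saddle point has a single imaginary frequency of 450i cm-1. Of the stretching of the two forming bonds in the imaginary mode, C7-C6 makes up 71%.

Next, the geometry of that saddle point. The optimised structure has C7-C6 at 2.19 Å at the transition state. The forecast of 2.15 Å for C7-C6 turned out 0.04 Å too short, which counts as a hit. The tether side shows C8-C1 at 2.36 Å. The forecast of 2.45 Å for C8-C1 turned out 0.09 Å too long, which counts as a hit. The product carries C7-C6 at 1.55 Å at the product end of the path and C8-C1 at 1.55 Å.

That leaves the question of how far the bonds have come. By bond order is meant the Wiberg bond order in the IAO basis, by charge the IAO charge, at B3LYP-D3(BJ)/def2-SVP. The two new contacts show a bond order of 0.42 for C7-C6 at the transition state and a bond order of 0.25 for C8-C1. In the diene chain the same point has a bond order of 1.37 for C4-C3, a bond order of 1.49 for C7-C4 and a bond order of 1.51 for C3-C8. Across the partner double bond stands a bond order of 1.43 for C6-C1. Measured against the whole path, C7-C6 has made 42% of its change in bond order, and C8-C1 has made 26% of its change in bond order. On average the two forming bonds stand at 34% of their change in bond order. The blind forecast that the transition state would be central does not hold: the saddle point is early. With the geometries unchanged, a better level, ωB97M-V/def2-TZVP, gives this step a barrier of 29.4 kcal/mol and a reaction energy of -30.8 kcal/mol.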